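How high is the barrier of the step `C[Si](C)(C)C[C:7]1=[CH:11][C@H:5]2[N:4]=[N:1][C@:6]1(C)[N:10]=[N:8]2>>C[Si](C)(C)C[c:7]1[c:6](C)[n:1][n:4][cH:5][cH:11]1.[N:8]#[N:10]`, how long are the two breaking bonds at its transition state, and where on the path does that transition state stand? The forecaster saw the structures, the bonds that change, the level, the medium and this question, and it saw no number of the calculation.

As drawn, from left to right, this step is a retro-Diels-Alder loss of dinitrogen from the bicyclic adduct of an azine and an alkyne.

In the drawn reactant, C5 and C6 are bridgeheads. Three bridges of two atoms each join them: N4 and N1, C11 and C7, N8 and N10, each pair linked by a double bond. C5 carries a hydrogen, C6 a methyl group and C7 a trimethylsilylmethyl group. The two bonds C6-N10 and N8-C5 break. The product side shows free dinitrogen and a six-membered aromatic ring.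

The forecaster reasoned that this step had an enormous driving force, since it makes an aromatic ring and free dinitrogen from a bicyclic skeleton. The forecaster concluded that the transition state would resemble the reactant and be early. It expected both breaking bonds to be stretched short of full separation. The forecaster reasoned that the methyl group on C6 made C6-N10 the weaker bond. It expected that bond to stretch further at the transition state than N8-C5. The forecaster thought that the trimethylsilylmethyl group on C7 would give C6-N10 a little extra push. From all this the forecaster inferred a value for the barrier.

Take the lengths of the two breaking bonds. At the bridgehead that carries the methyl group, the calculation has a C6-N10 distance of 1.53 Å at the reactant end of the path and a C6-N10 distance of 1.69 Å at the transition state. The forecast of 2.15 Å for C6-N10 came out 0.46 Å too long. At the bridgehead that carries the hydrogen, the optimised structures have an N8-C5 distance of 1.52 Å at the reactant end of the path and an N8-C5 distance of 1.68 Å at the transition state. The forecast of 2.05 Å for N8-C5 came out 0.37 Å too long. C6-N10 at the transition state, 1.69 Å, and N8-C5, 1.68 Å, are about the same.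

Bond orders are Wiberg bond orders in the IAO basis and charges are IAO charges, at B3LYP-D3(BJ)/def2-SVP. The saddle point carries C6-N10 with a bond order of 0.70 at the transition state and N8-C5 with a bond order of 0.71. Between the departing nitrogens and in the ring, the same structure has N10-N8 with a bond order of 2.20, N4-N1 with a bond order of 1.82 and C7-C11 with a bond order of 1.69. Ring bonds at the bridgeheads appear with C6-N1 with a bond order of 1.03, C5-N4 with a bond order of 1.04 and C5-C11 with a bond order of 1.09.

The atoms of the bond at the methyl-bearing bridgehead come with C6 with a charge of 0.13 e at the reactant end of the path and C6 with a charge of 0.14 e at the transition state, and then with N10 with a charge of -0.09 e at the reactant end of the path and N10 with a charge of -0.06 e at the transition state. The atoms of the other breaking bond come with N8 with a charge of -0.08 e at the reactant end of the path and N8 with a charge of -0.05 e at the transition state, and then with C5 with a charge of 0.00 e at the reactant end of the path and C5 with a charge of -0.01 e at the transition state.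

Along the path the bonds change in one stage, and along the path N8-C5 and C6-N10 change together. At the transition state, C6-N10 and N8-C5 are about equally far along. The two breaking bonds have made 22% of their change in bond order on average at the transition state. On the position of the saddle point along the path, the blind forecast that the transition state would be early holds: the saddle point is early.

Now the energies. Unless something else is named, an energy here is a free energy (harmonic, 1 M) at ωB97M-V/def2-TZVP on geometries from B3LYP-D3(BJ)/def2-SVP in the gas phase, and a barrier is counted from the minimum at the reactant end of the path. For the step as a whole the calculation arrives at a reaction energy in free energy (harmonic, 1 M) between the minima at the two ends of the path at ωB97M-V/def2-TZVP//B3LYP-D3(BJ)/def2-SVP in the gas phase that comes to -71.5 kcal/mol. The last question is the height of the barrier. The barrier in free energy (harmonic, 1 M) above the minimum at the reactant end of the path in the gas phase, always with the saddle point and the minima on both sides as optimised at B3LYP-D3(BJ)/def2-SVP, comes to -0.4 kcal/mol at B3LYP-D3(BJ)/def2-SVP, -0.9 kcal/mol at B3LYP-D3(BJ)/def2-TZVP, 0.0 kcal/mol at M06-2X/def2-TZVP, 0.5 kcal/mol at PBE0-D3(BJ)/def2-TZVP and 0.4 kcal/mol at ωB97M-V/def2-TZVP. The blind forecast of 12.0 kcal/mol for the barrier in free energy (harmonic, 1 M) above the minimum at the reactant end of the path at ωB97M-V/def2-TZVP//B3LYP-D3(BJ)/def2-SVP in the gas phase came out 11.6 kcal/mol too high.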